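Start with the ring: five reacting atoms form it at the transition state, and the reaction as drawn names them: `[N-:4]=[N+:8]=[O:3].COC(=O)CC[C:6]#[CH:1]>>COC(=O)CC[c:6]1[n:4][n:8][o:3][cH:1]1`. The step drawn here, read from left to right, is a 1,3-dipolar cycloaddition of nitrous oxide to an alkyne.

In nitrous oxide, O3 and N4 are the two ends, with N8 between them. The alkyne offers C1, which bears the hydrogen, and C6, which bears the chain with the ester group. Two bonds form: O3-C1 and N4-C6. The saddle point and the minima on both sides were optimised at B3LYP-D3(BJ)/def2-SVP. Every other level here is a single point on those same structures.

What has to be known before anyone quotes a barrier for this step? How high is it at the level that found the structures, what does each other level give, and how far apart do those figures lie? What follows is electronic energy at B3LYP-D3(BJ)/def2-SVP in the gas phase, with each barrier counted from the separated molecules, wherever nothing else is named. For the starting figure, the calculation finds a barrier of 23.2 kcal/mol above the separated molecules, in electronic energy at B3LYP-D3(BJ)/def2-SVP in the gas phase. Is that figure tied to its level? The first single point yields a barrier of 26.1 kcal/mol above the separated molecules, in electronic energy at B3LYP/6-31G(d)//B3LYP-D3(BJ)/def2-SVP in the gas phase. What does the next one say? It brings a barrier of 21.3 kcal/mol above the separated molecules, in electronic energy at B3LYP-D3(BJ)/6-31G(d)//B3LYP-D3(BJ)/def2-SVP in the gas phase. A third single point returns a barrier of 26.5 kcal/mol above the separated molecules, in electronic energy at B3LYP-D3(BJ)/def2-TZVP//B3LYP-D3(BJ)/def2-SVP in the gas phase. The last of them comes to a barrier of 28.7 kcal/mol above the separated molecules, in electronic energy at ωB97M-V/def2-TZVP//B3LYP-D3(BJ)/def2-SVP in the gas phase.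

The two ends of the reaction need the same check. Here the account opens with a reaction energy of -46.6 kcal/mol between the separate, relaxed molecules of the two sides, in electronic energy at B3LYP-D3(BJ)/def2-SVP in the gas phase. The first single point has a reaction energy of -46.4 kcal/mol between the separate, relaxed molecules of the two sides, in electronic energy at B3LYP/6-31G(d)//B3LYP-D3(BJ)/def2-SVP in the gas phase. Next stands a reaction energy of -51.1 kcal/mol between the separate, relaxed molecules of the two sides, in electronic energy at B3LYP-D3(BJ)/6-31G(d)//B3LYP-D3(BJ)/def2-SVP in the gas phase. The third brings a reaction energy of -40.5 kcal/mol between the separate, relaxed molecules of the two sides, in electronic energy at B3LYP-D3(BJ)/def2-TZVP//B3LYP-D3(BJ)/def2-SVP in the gas phase. The last has a reaction energy of -46.6 kcal/mol between the separate, relaxed molecules of the two sides, in electronic energy at ωB97M-V/def2-TZVP//B3LYP-D3(BJ)/def2-SVP in the gas phase.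

How far, then, does each barrier stand from the figure at the geometry's own level? Taking the levels in the same order, from B3LYP-D3(BJ)/def2-SVP to B3LYP/6-31G(d)//B3LYP-D3(BJ)/def2-SVP the barrier, counted from the separated molecules, rises by 2.9 kcal/mol; both barriers are in electronic energy in the gas phase. For the next level, from B3LYP-D3(BJ)/def2-SVP to B3LYP-D3(BJ)/6-31G(d)//B3LYP-D3(BJ)/def2-SVP the barrier, counted from the separated molecules, falls by 1.9 kcal/mol; both barriers are in electronic energy in the gas phase. Then, from B3LYP-D3(BJ)/def2-SVP to B3LYP-D3(BJ)/def2-TZVP//B3LYP-D3(BJ)/def2-SVP the barrier, counted from the separated molecules, rises by 3.3 kcal/mol; both barriers are in electronic energy in the gas phase. Last, from B3LYP-D3(BJ)/def2-SVP to ωB97M-V/def2-TZVP//B3LYP-D3(BJ)/def2-SVP the barrier, counted from the separated molecules, rises by 5.5 kcal/mol; both barriers are in electronic energy in the gas phase.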